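I start with what sits on the reacting atoms. In `CCC[C:1]#[N+:5][S-:6]` a propyl chain sits on C1. C1 is joined to N5, and N5 carries S6. N5 has a formal plus charge and S6 a formal minus charge. S6 bears no group at all. In `CC(C)(C)[C:3]#[CH:2]` C3 bears a tert-butyl group and C2 bears a hydrogen.

I have two reacting atoms on each side: C1 and S6 on one, C2 and C3 on the other. I can join them in two ways. Two bonds form on each path. On the path called substituted carbon at sulfur, C1-C2 forms and S6-C3 forms: `CCC[C:1]#[N+:5][S-:6].CC(C)(C)[C:3]#[CH:2]>>CCC[c:1]1[n:5][s:6][c:3](C(C)(C)C)[cH:2]1`. On the path called substituted carbon at carbon, C1-C3 forms and S6-C2 forms: `CCC[C:1]#[N+:5][S-:6].CC(C)(C)[C:3]#[CH:2]>>CCC[c:1]1[n:5][s:6][cH:2][c:3]1C(C)(C)C`. Each product is a ring of five atoms. In `CCC[c:1]1[cH:2][c:3](C(C)(C)C)[s:6][n:5]1` C3 stands beside S6. In `CCC[c:1]1[n:5][s:6][cH:2][c:3]1C(C)(C)C` C3 stands beside C1.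

What would one guess from these structures alone? The forecaster reasoned that C3 beside C1 would press the tert-butyl group into the propyl chain across a short forming bond. It reasoned that C3 beside S6 would have ample room across a long forming bond. The forecaster argued that the orbital coefficients would point the same way and would pair S6 with the substituted carbon. The forecaster expected that the substituted carbon at sulfur path would have the lower barrier. It expected a clear separation between the two barriers.

For the energies, energies are given in electronic energy at ωB97M-V/def2-TZVP//B3LYP-D3(BJ)/def2-SVP in the gas phase, unless something else is named, and a barrier is counted from the separated molecules. The blind forecast that the substituted carbon at sulfur path would have the lower barrier holds: the barrier in electronic energy above the separated molecules at ωB97M-V/def2-TZVP//B3LYP-D3(BJ)/def2-SVP in the gas phase on the substituted carbon at sulfur path, 11.1 kcal/mol, is lower than that on the substituted carbon at carbon path, 16.4 kcal/mol. Now the size of the separation: the blind forecast of 3.0 kcal/mol for the gap by which the substituted carbon at sulfur path would lie below the other, both barriers taken in electronic energy above the separated molecules at ωB97M-V/def2-TZVP//B3LYP-D3(BJ)/def2-SVP in the gas phase, came out 2.3 kcal/mol too small. I write the gap down as it stands. The barrier in electronic energy above the separated molecules at ωB97M-V/def2-TZVP//B3LYP-D3(BJ)/def2-SVP in the gas phase of the substituted carbon at carbon path lies 5.3 kcal/mol above that of the substituted carbon at sulfur path. The substituted carbon at sulfur path is favoured over the substituted carbon at carbon path, of the paths computed.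

I want one more pair of barriers beside these. The barrier in electronic energy above the separated molecules at B3LYP-D3(BJ)/def2-SVP in the gas phase on the substituted carbon at carbon path, 11.8 kcal/mol, is higher than that on the substituted carbon at sulfur path, 5.6 kcal/mol. Now the products at the far side of each path. The reaction energy in electronic energy between the separate, relaxed molecules of the two sides at ωB97M-V/def2-TZVP//B3LYP-D3(BJ)/def2-SVP in the gas phase on the substituted carbon at carbon path, -81.5 kcal/mol, is higher than that on the substituted carbon at sulfur path, -84.6 kcal/mol.

Next I leave the energies and look at the transition states themselves. I fix the terms for bonds and charges: the bond orders are of Wiberg's kind, in the IAO basis and the charges are IAO charges, at B3LYP-D3(BJ)/def2-SVP. Where do the two saddle points stand on their paths? The transition state is early in both paths. How far have the forming bonds come? The mean share of their change in bond order that the two forming bonds have made at the transition state of the substituted carbon at sulfur path, 18%, and that at the transition state of the substituted carbon at carbon path, 20%, are about the same. How evenly do the two forming bonds share the change on each path? The synchronicity at the transition state of the substituted carbon at carbon path, 0.94, is larger than that at the transition state of the substituted carbon at sulfur path, 0.86. I read the second path by its labels. At the transition state of the substituted carbon at carbon path, S6-C2 and C1-C3 are about equally far along.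

The charges come next, atom by atom. I take the two alkyne carbons in turn, by the partner each one meets. The alkyne carbon that meets C1 carries -0.28 e on C2 at the transition state of the substituted carbon at sulfur path, against -0.09 e on C3 at the transition state of the substituted carbon at carbon path. The alkyne carbon that meets S6 carries 0.00 e on C3 at the transition state of the substituted carbon at sulfur path, against -0.22 e on C2 at the transition state of the substituted carbon at carbon path. Then I turn to the two atoms of the other molecule. The charge on C1 at the transition state of the substituted carbon at carbon path, 0.09 e, is more negative than that at the transition state of the substituted carbon at sulfur path, 0.13 e. The charge on S6 at the transition state of the substituted carbon at carbon path, 0.04 e, is more positive than that at the transition state of the substituted carbon at sulfur path, -0.05 e. Does the charge on S6 at the transition state go along with the barrier here? In this pair the lower barrier in electronic energy above the separated molecules at ωB97M-V/def2-TZVP//B3LYP-D3(BJ)/def2-SVP in the gas phase goes with the more negative charge on S6 at the transition state.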